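`CO[B:5](OC)[CH2:3][C:8](C1CCC1)=[O:6]`

Two methoxy groups sit on boron B5, the methylene carbon C3 links that boron to the carbonyl carbon C8, and a cyclobutyl group, a four-membered carbon ring, sits on C8 in the reaction as drawn: `CO[B:5](OC)[CH2:3][C:8](C1CCC1)=[O:6]>>CO[B:5](OC)[O:6][C:8](C1CCC1)=[CH2:3]`. The step drawn here, read from left to right, is a 1,3-shift of boron from carbon to oxygen in an alpha-boryl ketone.

The molecule on the left is a ketone carrying a dimethoxyboryl group on its alpha carbon. In it, O6 is double-bonded to C8 and has no other partner. B5 has three neighbours, two oxygens and the carbon C3, and C3 also carries two hydrogens. The molecule on the right is an enol borate, an isomer of the ketone, and neither side bears a formal charge. Three oxygens surround B5 there, and one of them, O6, bridges B5 and C8. C3 has become a terminal methylene end, with C8 as its one heavy-atom neighbour. C8 carries O6, C3 and the ring. Reading across the arrow, the new bond is B5-O6, and the bond that is gone is B5-C3. C3-C8 rises to a double bond. C8-O6 drops to a single bond.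

The comparison is of electronic energies in the gas phase; only the level of the energy changes: the geometries are those of B3LYP-D3(BJ)/def2-SVP; a reaction energy is the difference between the reactant and the product, each at its lowest located minimum. For this step the calculation gives a reaction energy of -13.4 kcal/mol at M06-2X/def2-TZVP and of -9.8 kcal/mol at ωB97M-V/def2-TZVP; the shift is +3.6 kcal/mol. In this class, with 68 steps counted, the median shift is +2.8 kcal/mol and eight of ten fall between +2.5 kcal/mol and +3.6 kcal/mol; this step is among those counted and lies at the upper end of that span. For a further step of this class, add 2.8 kcal/mol to the value at M06-2X/def2-TZVP, and the result estimates its reaction energy at ωB97M-V/def2-TZVP, with a margin of 0.8 kcal/mol (how far the span above reaches from its median); what the margin covers is the shift's spread among the counted steps, not the error of either level. On this step: -13.4 kcal/mol plus 2.8 kcal/mol gives -10.6 kcal/mol; at ωB97M-V/def2-TZVP the calculation gives -9.8 kcal/mol; the difference, 0.8 kcal/mol, is inside the margin.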